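`C=[C:6](C)[C:3](=[O:2])[N:7]=[C:5](N)N`

Two amino groups sit on C5, a methyl group and a methylene group on C6, and the carbonyl oxygen O2 on C3, in the reaction `C=[C:6](C)[C:3](=[O:2])[N:7]=[C:5](N)N>>C=[C:6](C)[C:5](N)(N)[N:7]=[C:3]=[O:2]`. A class here gathers steps in which the same bonds change; in this step a carbon-carbon bond forms, a carbon-carbon bond breaks, a carbon-nitrogen single bond becomes a double bond and a carbon-nitrogen double bond becomes a single bond; its fellow members are steps that start from one molecule, from two public data sets, recomputed here. The class takes in which changing bonds share an atom and leaves out all else in a structure; in size the members go up to 10 non-hydrogen atoms.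

What is the reactant? It is one open-chain molecule. C6 is an alkene carbon, doubly bonded to its methylene group and singly bonded to its methyl group and to C3. C3 is a carbonyl carbon, bonded to O2 and to N7. N7 carries no hydrogen and joins C3 by a single bond and C5 by a double bond. C5 is the central carbon of a guanidine unit, with N7 and the two amino nitrogens around it.

Which bonds change? C3-C6 breaks and C5-C6 forms, so C6 exchanges C3 for C5 as its partner. C3-N7 rises to a double bond, and C5-N7 drops to a single bond.

Which atoms make up the ring at the saddle point? C3, N7, C5 and C6 form it, and O2 lies outside it.

What is new in the product? C3 is now bonded to N7 and O2 alone, as the carbon of an isocyanate group, and C5 now bears C6, N7 and both amino groups on four single bonds.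

In this class one molecule passes through the saddle point; its barriers here are measured from the minimum at the reactant end of the path, at B3LYP-D3(BJ)/def2-SVP, on that level's own geometries and harmonic frequencies, the gas ideal at 1 atm, 298.15 K. Zero-point energy, thermal enthalpy and entropy all change on the way up; the first two changes, and minus the temperature times the third, make the electronic barrier a free energy of activation. A correction of -1.8 kcal/mol leads from this step's barrier of 74.6 kcal/mol in electronic energy to 72.8 kcal/mol in free energy. 139 steps counted for the class: a median correction of -2.2 kcal/mol, four in five between -4.0 kcal/mol and -0.6 kcal/mol; this step's correction lies inside that range. An estimate for a further step of the class: its electronic barrier with 2.2 kcal/mol taken off, give or take 1.8 kcal/mol; at least four counted steps in five bear that out. For this step the median correction gives 72.4 kcal/mol, the computed barrier 72.8 kcal/mol: a gap of 0.4 kcal/mol, inside the margin.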